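`[F:4][C:5][F:3].CC(C)(c1ccc(C#N)cc1)[C:6]#[CH:1]`

I start with what is drawn. C6 bears a quaternary carbon, and that carbon carries two methyl groups and an aryl ring with a cyano group. C1 is the alkyne terminus and bears one hydrogen. C5 is the carbene carbon and bears F3 and F4, nothing else. I write the step down: `[F:4][C:5][F:3].CC(C)(c1ccc(C#N)cc1)[C:6]#[CH:1]>>CC(C)(c1ccc(C#N)cc1)[C:6]1=[CH:1][C@@:5]1([F:4])[F:3]`.

The step drawn here, read from left to right, is an addition of a singlet carbene to an alkyne (a cyclopropene forms).

Two bonds form, C5-C1 and C5-C6. The drawn product holds a three-membered ring. C1-C6 is drawn triple in the alkyne and double in the product. Those are my facts. Now I turn to what the forecaster expected from these structures.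

The forecaster reasoned that the fluorine lone pairs would stabilise the carbene. It thought the alkyne electron-poor. The forecaster argued that both factors would push the barrier up. With such partners, the transition state should be central. The forecaster reasoned that C1 would be the more accessible end. It thought that C6 would carry partial positive charge better. The forecaster expected C5-C1 to change before C5-C6. It pictured C5-C6 forming only after the saddle. Such a path would run in two stages.

Now I go along the path. What follows is electronic energy at B3LYP-D3(BJ)/def2-SVP in the gas phase wherever nothing else is named, with each barrier counted from the complex of the two partners. Charges are IAO charges and bond orders are Wiberg bond orders in the IAO basis.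

Where does the transition state lie? The transition state lies at 39% of the stretch of the path in which the bonds change.

I keep my eye on C5-C1 and C5-C6 at that saddle. At 39% of the stretch of the path in which the bonds change the electronic energy at B3LYP-D3(BJ)/def2-SVP in the gas phase is 8.9 kcal/mol above the complex of the two partners, with C5-C1 at 2.53 Å (bond order 0.35), C5-C6 at 1.95 Å (0.41). C5-C6 is already forming here, so the guess that it would form only after the saddle does not hold.

Now I need the height of the climb. For the barrier, the calculation finds a barrier of 14.7 kcal/mol in electronic energy above the complex of the two partners at ωB97M-V/def2-TZVP//B3LYP-D3(BJ)/def2-SVP in the gas phase. I set beside it a barrier of 8.9 kcal/mol in electronic energy above the complex of the two partners at B3LYP-D3(BJ)/def2-SVP in the gas phase. The blind forecast of 12.0 kcal/mol for the barrier in electronic energy above the complex of the two partners at B3LYP-D3(BJ)/def2-SVP in the gas phase came out 3.1 kcal/mol too high.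

Back to the position of the saddle: the blind forecast that the transition state would be central does not hold: judged by how far the bond changes have come at the transition state, 37% on average (under 40% early, over 60% late), the transition state is early; the per cent of the stretch says where it lies on the way, which is another measure.

Do C5-C1 and C5-C6 change together or one after the other? The blind forecast that C5-C1 would change before C5-C6 along the path has the numbers leaning against it: they put C5-C6 ahead, though not by enough on every measure for a firm call.

Now the shape of the path. The forecast that the path would run in two stages does not hold: the path has a single stage.

I read C5-C1 and C5-C6 again at the close of the stretch. At 100% of the stretch of the path in which the bonds change the electronic energy at B3LYP-D3(BJ)/def2-SVP in the gas phase is 28.6 kcal/mol below the complex of the two partners, with C5-C1 at 1.69 Å (bond order 0.88), C5-C6 at 1.41 Å (1.04).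

At 100% of that stretch the path is not yet at its end: the energy there lies 24.8 kcal/mol above the minimum at the product end of the path. The calculation gives a reaction energy in electronic energy between the minima at the two ends of the path at B3LYP-D3(BJ)/def2-SVP in the gas phase that comes to -53.4 kcal/mol. B3LYP-D3(BJ)/def2-SVP puts this step's reaction energy too low: on the same geometries ωB97M-V/def2-TZVP gives -47.2 kcal/mol.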